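`[H]/[N:9]=[N:5]\[C:4](=C)[C:1](C)=O`

The ring of atoms in which the bonds change, C1, C4, N5 and N9, has four members at the saddle point of the step `[H]/[N:9]=[N:5]\[C:4](=C)[C:1](C)=O>>C=[C:4]=[N:5][NH:9][C:1](C)=O`. In this step, as in every member of its class, a carbon-nitrogen bond forms, a carbon-carbon bond breaks, a carbon-nitrogen single bond becomes a double bond and a nitrogen-nitrogen double bond becomes a single bond; the members are steps that start from one molecule, all from a public data set and recomputed here. The class takes in which changing bonds share an atom and leaves out all else in a structure; in size the members go up to 10 non-hydrogen atoms.

The reactant is an open chain with a branch at C4. That atom bears a methylene end by a double bond, the acetyl carbon C1 by a single bond, and N5 by a single bond. N5 is joined to N9 by a double bond, and N9 carries one hydrogen and ends the chain. C1 bears a methyl group and the carbonyl oxygen, with C4 as its third neighbour. Among these atoms, C1-C4 breaks and C1-N9 forms, a new bond between the acetyl carbon and the end nitrogen. C4-N5 rises to a double bond, and N5-N9 drops to a single bond. The product is a ketenimine joined through N5 to an amide nitrogen: C4 now bears two double bonds, one to the methylene carbon and one to N5, while N9 bears the acetyl group, its hydrogen and N5.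

Measured from the minimum at the reactant end of the path, the two barriers share one level, B3LYP-D3(BJ)/def2-SVP in the gas phase, which also gave geometries and harmonic frequencies; in this class one molecule passes through the saddle point. To the electronic barrier is added the change in zero-point energy, the energy that a molecule's vibrations keep even at absolute zero. In electronic energy the barrier is 75.8 kcal/mol, with zero-point energy 73.4 kcal/mol: this step's correction comes to -2.4 kcal/mol. Among 31 steps of this class the correction runs from -2.9 kcal/mol to -1.4 kcal/mol in four cases of five, with -2.1 kcal/mol as its median; the step told here lies inside that range. On a further step of the class take 2.1 kcal/mol off the electronic barrier and keep a margin of 0.8 kcal/mol: that held in at least four of five counted steps. The rule's answer for this step is 73.7 kcal/mol, the calculated barrier 73.4 kcal/mol; they part by 0.3 kcal/mol: inside the margin.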